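`O=[N+]([O-])/[CH:3]=[CH:7]/[CH:8]=[CH2:5].CN(C)C(=O)C[CH:1]=[O:4]`

The nitro group sits directly on C3, one end of the diene `O=[N+]([O-])/[CH:3]=[CH:7]/[CH:8]=[CH2:5]`, while the other end, C5, is a bare methylene end carrying no substituent. Between them stand C7 and C8, each with one hydrogen. In the other molecule, `CN(C)C(=O)C[CH:1]=[O:4]`, the carbon C1 is doubly bonded to O4, carries one hydrogen, and is joined through a methylene group to the carbonyl carbon of the dimethylamide group. The whole step as drawn is `O=[N+]([O-])/[CH:3]=[CH:7]/[CH:8]=[CH2:5].CN(C)C(=O)C[CH:1]=[O:4]>>CN(C)C(=O)C[C@H:1]1[CH2:5][CH:8]=[CH:7][C@@H:3]([N+](=O)[O-])[O:4]1`.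

As drawn, from left to right, this step is a hetero-Diels-Alder reaction of a diene with a heterodienophile.

Which bonds change? Two bonds form, C5-C1 and C3-O4, and the atoms C1, C5, C8, C7, C3 and O4 close into a six-membered ring in the product `CN(C)C(=O)C[C@H:1]1[CH2:5][CH:8]=[CH:7][C@@H:3]([N+](=O)[O-])[O:4]1`. In that ring the nitro group stays on C3 and the side chain with the dimethylamide group stays on C1, and both of these carbons are bonded to O4. C1-O4 drops to a single bond, C7-C3 and C5-C8 each drop to a single bond, and C8-C7 rises to a double bond.

What lies between the two sides? The saddle point was optimised at B3LYP-D3(BJ)/def2-SVP, in the gas phase, and the minima on both sides were optimised at that level too. At the saddle point the reacting atoms form a ring of six atoms, and the shape is endo. Every other level named below is a single point on these structures.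

How high is the barrier, and how far does the number differ from level to level at this one saddle point? Energies are given in electronic energy at B3LYP-D3(BJ)/def2-SVP in the gas phase and a barrier is counted from the separated molecules, unless something else is named. The geometry's own level gives the step a 16.3 kcal/mol barrier at B3LYP-D3(BJ)/def2-SVP in the gas phase, in electronic energy, above the separated molecules. The first single point gives a 14.6 kcal/mol barrier at PBE0-D3(BJ)/def2-SVP//B3LYP-D3(BJ)/def2-SVP in the gas phase, in electronic energy, above the separated molecules. The calculation next has a 19.0 kcal/mol barrier at M06-2X/6-31G(d)//B3LYP-D3(BJ)/def2-SVP in the gas phase, in electronic energy, above the separated molecules. After it stands a 21.6 kcal/mol barrier at M06-2X/6-311+G(d,p)//B3LYP-D3(BJ)/def2-SVP in the gas phase, in electronic energy, above the separated molecules. The final single point comes to a 23.7 kcal/mol barrier at M06-2X/def2-TZVP//B3LYP-D3(BJ)/def2-SVP in the gas phase, in electronic energy, above the separated molecules.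

Now the reaction energies. What separates the relaxed product from the relaxed reactants at each of these levels? The geometry's own level opens again, with a -30.9 kcal/mol reaction energy at B3LYP-D3(BJ)/def2-SVP in the gas phase, in electronic energy, between the separate, relaxed molecules of the two sides. The first single point yields a -39.6 kcal/mol reaction energy at PBE0-D3(BJ)/def2-SVP//B3LYP-D3(BJ)/def2-SVP in the gas phase, in electronic energy, between the separate, relaxed molecules of the two sides. Then comes a -37.9 kcal/mol reaction energy at M06-2X/6-31G(d)//B3LYP-D3(BJ)/def2-SVP in the gas phase, in electronic energy, between the separate, relaxed molecules of the two sides. The next one gives a -33.1 kcal/mol reaction energy at M06-2X/6-311+G(d,p)//B3LYP-D3(BJ)/def2-SVP in the gas phase, in electronic energy, between the separate, relaxed molecules of the two sides. The series closes with a -31.6 kcal/mol reaction energy at M06-2X/def2-TZVP//B3LYP-D3(BJ)/def2-SVP in the gas phase, in electronic energy, between the separate, relaxed molecules of the two sides.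

Back to the barrier alone: how far does each single point stand from the figure at the geometry's own level? Take them in the same sequence. In electronic energy in the gas phase, the change from B3LYP-D3(BJ)/def2-SVP to PBE0-D3(BJ)/def2-SVP//B3LYP-D3(BJ)/def2-SVP lowers the barrier, counted from the separated molecules, by 1.7 kcal/mol. For the second single point, in electronic energy in the gas phase, the change from B3LYP-D3(BJ)/def2-SVP to M06-2X/6-31G(d)//B3LYP-D3(BJ)/def2-SVP raises the barrier, counted from the separated molecules, by 2.7 kcal/mol. For the third, in electronic energy in the gas phase, the change from B3LYP-D3(BJ)/def2-SVP to M06-2X/6-311+G(d,p)//B3LYP-D3(BJ)/def2-SVP raises the barrier, counted from the separated molecules, by 5.3 kcal/mol. And for the final one, in electronic energy in the gas phase, the change from B3LYP-D3(BJ)/def2-SVP to M06-2X/def2-TZVP//B3LYP-D3(BJ)/def2-SVP raises the barrier, counted from the separated molecules, by 7.4 kcal/mol.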